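In `c1ccc([C:4]#[N+:8][S-:3])cc1` the phenyl ring sits on C4, and C4 is joined to N8, which carries S3 at the end of the chain. In `CC[C:7](C)=[CH2:1]` C1 is a methylene end, while C7 bears a methyl and an ethyl group. The right side of the arrow is `CC[C@@:7]1(C)[S:3][N:8]=[C:4](c2ccccc2)[CH2:1]1`, a five-membered ring made of sulfur, nitrogen and three carbons.

As drawn, from left to right, this step is a 1,3-dipolar cycloaddition of a nitrile sulfide to an alkene.

Two bonds form, C4-C1 and S3-C7. C1-C7 drops to a single bond, and C4-N8, drawn triple on the left, is drawn double on the right.

The saddle point between these sides and the minima on both of them were optimised at B3LYP-D3(BJ)/def2-SVP, and every other level in this text is a single point on those geometries. How high is the barrier at each level, what is the reaction energy there, and what does the dispersion term contribute?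

The setting, unless another is named: electronic energy, B3LYP-D3(BJ)/def2-SVP, the gas phase, with a barrier measured from the separated molecules. For the geometry's own level, the calculation finds a barrier that comes to 6.0 kcal/mol in electronic energy above the separated molecules at B3LYP-D3(BJ)/def2-SVP in the gas phase. The step from the two reactants to the ring has a reaction energy that comes to -44.7 kcal/mol in electronic energy between the separate, relaxed molecules of the two sides at B3LYP-D3(BJ)/def2-SVP in the gas phase.

What remains at the same basis set once the dispersion term is left out? The saddle point now has a barrier that comes to 15.1 kcal/mol in electronic energy above the separated molecules at B3LYP/def2-SVP//B3LYP-D3(BJ)/def2-SVP in the gas phase. For the step as a whole, the same geometries give a reaction energy that comes to -33.7 kcal/mol in electronic energy between the separate, relaxed molecules of the two sides at B3LYP/def2-SVP//B3LYP-D3(BJ)/def2-SVP in the gas phase. At B3LYP-D3(BJ)/def2-SVP, in electronic energy, the D3(BJ) dispersion term lowers the barrier, counted from the separated molecules, by 9.1 kcal/mol.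

The next level keeps that functional, again with the dispersion term left out, and takes another basis set. Here the saddle point has a barrier that comes to 15.3 kcal/mol in electronic energy above the separated molecules at B3LYP/6-31G(d)//B3LYP-D3(BJ)/def2-SVP in the gas phase. The step comes with a reaction energy that comes to -33.7 kcal/mol in electronic energy between the separate, relaxed molecules of the two sides at B3LYP/6-31G(d)//B3LYP-D3(BJ)/def2-SVP in the gas phase. From B3LYP-D3(BJ)/def2-SVP to B3LYP/6-31G(d)//B3LYP-D3(BJ)/def2-SVP the barrier, counted from the separated molecules, rises by 9.3 kcal/mol; both barriers are in electronic energy in the gas phase.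

Another functional, carrying the dispersion term too, enters with two basis sets. With the first, the computed step has a barrier that comes to 5.8 kcal/mol in electronic energy above the separated molecules at PBE0-D3(BJ)/def2-SVP//B3LYP-D3(BJ)/def2-SVP in the gas phase. Beside it stands a reaction energy that comes to -53.9 kcal/mol in electronic energy between the separate, relaxed molecules of the two sides at PBE0-D3(BJ)/def2-SVP//B3LYP-D3(BJ)/def2-SVP in the gas phase. From B3LYP-D3(BJ)/def2-SVP to PBE0-D3(BJ)/def2-SVP//B3LYP-D3(BJ)/def2-SVP the barrier, counted from the separated molecules, moves by 0.2 kcal/mol: the two values count as about the same; both barriers are in electronic energy in the gas phase.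

With the second basis set, the same saddle point has a barrier that comes to 8.2 kcal/mol in electronic energy above the separated molecules at PBE0-D3(BJ)/def2-TZVP//B3LYP-D3(BJ)/def2-SVP in the gas phase. The two sides of the step are then separated by a reaction energy that comes to -51.0 kcal/mol in electronic energy between the separate, relaxed molecules of the two sides at PBE0-D3(BJ)/def2-TZVP//B3LYP-D3(BJ)/def2-SVP in the gas phase. From B3LYP-D3(BJ)/def2-SVP to PBE0-D3(BJ)/def2-TZVP//B3LYP-D3(BJ)/def2-SVP the barrier, counted from the separated molecules, rises by 2.2 kcal/mol; both barriers are in electronic energy in the gas phase.

The remaining level brings a third functional and a basis set of its own. On the same geometries it yields a barrier that comes to 11.2 kcal/mol in electronic energy above the separated molecules at M06-2X/6-311+G(d,p)//B3LYP-D3(BJ)/def2-SVP in the gas phase. For the ring and the two reactants, it yields a reaction energy that comes to -47.5 kcal/mol in electronic energy between the separate, relaxed molecules of the two sides at M06-2X/6-311+G(d,p)//B3LYP-D3(BJ)/def2-SVP in the gas phase. From B3LYP-D3(BJ)/def2-SVP to M06-2X/6-311+G(d,p)//B3LYP-D3(BJ)/def2-SVP the barrier, counted from the separated molecules, rises by 5.2 kcal/mol; both barriers are in electronic energy in the gas phase.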